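`CCC[C:8]#[N+:7][S-:2].c1csc([CH:3]=[CH2:1])c1`

A propyl group sits on C8 and a thiophene ring sits on C3 in `CCC[C:8]#[N+:7][S-:2].c1csc([CH:3]=[CH2:1])c1>>CCC[C:8]1=[N:7][S:2][C@H:3](c2cccs2)[CH2:1]1`. The step drawn here, read from left to right, is a 1,3-dipolar cycloaddition of a nitrile sulfide to an alkene. In `CCC[C:8]#[N+:7][S-:2]` the reacting atoms form a chain of C8, N7 and S2. C8 carries the propyl group through that group's methylene end and is triply bonded to N7. N7 bears the formal positive charge, and S2, the terminal atom of the chain, bears the formal negative charge. In `[CH2:1]=[CH:3]c1cccs1` the double bond lies between C1 and C3. C1 is a terminal methylene carbon with two hydrogens and no substituent. C3 bears one hydrogen and the thiophene ring, which is joined through the ring carbon next to the ring sulfur, so C3 is the substituted end of the alkene. The thiophene ring and the propyl chain stand on neither list of changing bonds. Two bonds form and none breaks: C8-C1 forms between the carbon end of the chain and the methylene carbon, and S2-C3 forms between the sulfur end and the substituted alkene carbon. In the same step C8-N7 drops to a double bond and C1-C3 drops to a single bond. The product `CCC[C:8]1=[N:7][S:2][C@H:3](c2cccs2)[CH2:1]1` contains a new five-membered ring with no formal charges. Its C8 bears the propyl group, its C1 is a ring methylene, and its C3 is a stereocentre bearing the thiophene ring, drawn as one configuration. The geometries come from B3LYP-D3(BJ)/def2-SVP; the barriers, electronic energies in the gas phase, count from the complex of the two partners. The two molecules first bind to a complex that lies 11.5 kcal/mol below them at B3LYP-D3(BJ)/def2-SVP; from the separated molecules the saddle point stands at 1.3 kcal/mol: the barriers here count from the complex, where the climb starts. The depth of the complex is no sharp number here: in a double-zeta basis close partners borrow each other's basis functions, and that lowers both the complex and the transition state by a few kcal/mol against the separated molecules. This step's barrier reads 12.8 kcal/mol at B3LYP-D3(BJ)/def2-SVP and 17.1 kcal/mol at ωB97M-V/def2-TZVP, a move by +4.3 kcal/mol. That move has a median of +2.8 kcal/mol in its class (667 steps computed alike) and runs from +1.7 kcal/mol to +4.0 kcal/mol in eight of ten: this step lies over the upper end of that span. Add the class's median to a barrier at B3LYP-D3(BJ)/def2-SVP: in eight of ten or more of these steps the sum lay within 1.2 kcal/mol of the barrier at ωB97M-V/def2-TZVP; on a next step of the class allow for as much. For this step the sum did not come within the allowance: 15.6 kcal/mol, 1.5 kcal/mol from its barrier at ωB97M-V/def2-TZVP; with nothing added the two barriers lie 4.3 kcal/mol apart; this step is itself among the 667 steps counted.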